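`C[N:1]1[CH2:8][C@@:6](C)(c2cccc(F)c2)[C:4]1=O`

The bonds on our board today are C6-C4 and C8-N1, in `C[N:1]1[CH2:8][C@@:6](C)(c2cccc(F)c2)[C:4]1=O>>C[N:1]=[C:4]=O.C[C:6](c1cccc(F)c1)=[CH2:8]`. Both of them break. Let us read the left side slowly. The reactant is a ring of four atoms: N1 carries a methyl group, C4 carries the carbonyl oxygen, C6 carries a methyl group and a fluorinated phenyl ring, and C8 is a methylene. On the right side the ring is gone and two molecules stand apart. C6-C8 rises to a double bond in the alkene, and N1-C4 rises to a double bond in the isocyanate. The step drawn here, read from left to right, is a [2+2] cycloreversion of a beta-lactam to an alkene and an isocyanate.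

Now for the energies. The saddle point and the minima on both sides are optimised at B3LYP-D3(BJ)/def2-SVP, and every other level we write up today is a single point on those geometries. We have three questions for the board. How high is the barrier? What does the reaction energy come to? And how far do both numbers differ from one level to the next?

The setting, unless another is named: electronic energy, B3LYP-D3(BJ)/def2-SVP, the gas phase, with a barrier measured from the reactant at its lowest located minimum. For the geometry's own level, the calculation gives a barrier of 58.4 kcal/mol at B3LYP-D3(BJ)/def2-SVP in the gas phase, in electronic energy, above the reactant at its lowest located minimum. Beside it we write a reaction energy of 16.8 kcal/mol at B3LYP-D3(BJ)/def2-SVP in the gas phase, in electronic energy, between the separate, relaxed molecules of the two sides.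

We start the single points with B3LYP/6-31G(d). Here the step has a barrier of 56.5 kcal/mol at B3LYP/6-31G(d)//B3LYP-D3(BJ)/def2-SVP in the gas phase, in electronic energy, above the reactant at its lowest located minimum. The two sides of the arrow stand at a reaction energy of 10.7 kcal/mol at B3LYP/6-31G(d)//B3LYP-D3(BJ)/def2-SVP in the gas phase, in electronic energy, between the separate, relaxed molecules of the two sides. From B3LYP-D3(BJ)/def2-SVP to B3LYP/6-31G(d)//B3LYP-D3(BJ)/def2-SVP the barrier, counted from the reactant at its lowest located minimum, falls by 1.9 kcal/mol; both barriers are in electronic energy in the gas phase.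

Next on our list is PBE0-D3(BJ)/def2-SVP, which carries the basis set of the optimisation. The calculation arrives at a barrier of 65.1 kcal/mol at PBE0-D3(BJ)/def2-SVP//B3LYP-D3(BJ)/def2-SVP in the gas phase, in electronic energy, above the reactant at its lowest located minimum. For the two sides we note a reaction energy of 25.5 kcal/mol at PBE0-D3(BJ)/def2-SVP//B3LYP-D3(BJ)/def2-SVP in the gas phase, in electronic energy, between the separate, relaxed molecules of the two sides. From B3LYP-D3(BJ)/def2-SVP to PBE0-D3(BJ)/def2-SVP//B3LYP-D3(BJ)/def2-SVP the barrier, counted from the reactant at its lowest located minimum, rises by 6.7 kcal/mol; both barriers are in electronic energy in the gas phase.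

Two levels with a triple-zeta or comparable basis set remain, and we take M06-2X/6-311+G(d,p) now. Its column on the board opens with a barrier of 60.8 kcal/mol at M06-2X/6-311+G(d,p)//B3LYP-D3(BJ)/def2-SVP in the gas phase, in electronic energy, above the reactant at its lowest located minimum. Under that goes a reaction energy of 16.1 kcal/mol at M06-2X/6-311+G(d,p)//B3LYP-D3(BJ)/def2-SVP in the gas phase, in electronic energy, between the separate, relaxed molecules of the two sides. From B3LYP-D3(BJ)/def2-SVP to M06-2X/6-311+G(d,p)//B3LYP-D3(BJ)/def2-SVP the barrier, counted from the reactant at its lowest located minimum, rises by 2.4 kcal/mol; both barriers are in electronic energy in the gas phase.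

The remaining column belongs to ωB97X-D/def2-TZVP. It opens with a barrier of 62.9 kcal/mol at ωB97X-D/def2-TZVP//B3LYP-D3(BJ)/def2-SVP in the gas phase, in electronic energy, above the reactant at its lowest located minimum. Under that we write a reaction energy of 16.6 kcal/mol at ωB97X-D/def2-TZVP//B3LYP-D3(BJ)/def2-SVP in the gas phase, in electronic energy, between the separate, relaxed molecules of the two sides. From B3LYP-D3(BJ)/def2-SVP to ωB97X-D/def2-TZVP//B3LYP-D3(BJ)/def2-SVP the barrier, counted from the reactant at its lowest located minimum, rises by 4.5 kcal/mol; both barriers are in electronic energy in the gas phase.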